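`CCC(=O)/[CH:9]=[CH:2]/[CH2:5][SiH:7](C)C`

Si7-C9 forms and Si7-C5 breaks: the silicon comes off the methylene carbon C5 and lands on C9, at the other end of the three-carbon unit C9, C2, C5. In the same step C5-C2 rises to a double bond and C2-C9 drops to a single bond. With the atoms labelled, the whole change is `CCC(=O)/[CH:9]=[CH:2]/[CH2:5][SiH:7](C)C>>CCC(=O)[C@@H:9]([CH:2]=[CH2:5])[SiH:7](C)C`.

The starting material is `CCC(=O)/[CH:9]=[CH:2]/[CH2:5][SiH:7](C)C`, an open-chain ketone with no ring anywhere. On one side of the carbonyl sits an ethyl group, and no bond of that group changes. On the other side sits C9, an alkene carbon with one hydrogen, double-bonded to C2, which also carries one hydrogen. That double bond is drawn trans. C2 is joined to C5, a methylene carbon, and C5 holds the silicon. Si7 carries one hydrogen and two methyl groups.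

The product is `[CH2:5]=[CH:2][C@H:9](C(=O)CC)[SiH:7](C)C`, an isomer of the starting material. C9 carries four different groups: the carbonyl carbon of the ketone, its one hydrogen, the silicon and C2, so it is a stereocentre, drawn here as one single hand. C2 and C5 make up a vinyl group on C9, with C5 as its terminal methylene. The silicon arrives on C9 with its hydrogen and both methyl groups, and it stands on the carbon right next to the carbonyl. The ethyl group stays on the carbonyl carbon, and the carbonyl is drawn the same on both sides of the arrow.

33 reactions that we have computed ourselves make up a card of this reaction's class: each, as drawn, a 1,3-silyl shift of an allylsilane, each with a path that joins its two ends; all of them start from an (E)- or (Z)-3-substituted allylsilane with three hydrogens on silicon, an (E)-3-substituted allyldimethylsilane, or an (E)-crotylsilane with two hydrogens and an aryl or tert-butyl group on silicon; this reaction, of which the same holds, is not among them. The level is ωB97M-V/def2-TZVP//B3LYP-D3(BJ)/def2-SVP in the gas phase, the energies are electronic, and a barrier counts from the minimum at the reactant end of the path. From 45.4 kcal/mol to 49.9 kcal/mol run the middle eight tenths of the card's barriers; their median, 47.1 kcal/mol, is what the card estimates for this reaction. With each member left out in turn, the median of the others misses its barrier by 1.8 kcal/mol on the mean and comes within two kcal/mol for 76% of them. Calculated, this reaction's barrier is 42.1 kcal/mol. That lies under the lower end of the span of the card's middle eight tenths. The estimate is 5.0 kcal/mol too high; this miss is larger than the card's mean error, 1.8 kcal/mol. At the saddle point, for Si7-C9 the card's middle eight tenths run from 2.29 Å to 2.40 Å; the median of all, 2.36 Å, is the estimate; the calculated length, 2.44 Å, lies 0.08 Å from it; for Si7-C5 the card's middle eight tenths run from 2.33 Å to 2.49 Å; the median of all, 2.37 Å, is the estimate; the calculated length, 2.47 Å, lies 0.10 Å from it. By how far its bonds have changed, this is a central transition state.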